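Bonds to make in `[CH2:3]=[NH+:1][CH2-:2].CO[C:6](C)=[CH2:9]>>CO[C@:6]1(C)[CH2:2][NH:1][CH2:3][CH2:9]1`: C3-C9 and C2-C6; bonds to break outright: none. The step drawn here, read from left to right, is a 1,3-dipolar cycloaddition of an azomethine ylide to an alkene. The ylide, `[CH2:3]=[NH+:1][CH2-:2]`, is a chain of three heavy atoms: C3 is a methylene carbon double-bonded to N1, N1 carries one hydrogen and the formal positive charge, and C2 is a methylene carbon with the formal negative charge. The alkene, `CO[C:6](C)=[CH2:9]`, has C6 double-bonded to the methylene carbon C9, and C6 bears a methoxy group and a methyl group. C3-N1 drops to a single bond, and C9-C6 drops to a single bond. The product, `CO[C@:6]1(C)[CH2:2][NH:1][CH2:3][CH2:9]1`, is a neutral five-membered ring of C6, C2, N1, C3 and C9, with one hydrogen on N1 and a stereocentre at C6. One level serves throughout, B3LYP-D3(BJ)/def2-SVP, and the energies are electronic; a barrier is counted from the separated molecules; a solvent model enters by single points alone, on the geometries optimised in the gas phase. This step's barrier is 5.5 kcal/mol in the gas phase and 7.2 kcal/mol in a conductor-like polarizable continuum model of acetonitrile: a change of +1.7 kcal/mol. Taking the 112 counted steps of the class together, the shifts centre on a median of +2.4 kcal/mol, with eight of ten inside +1.7 kcal/mol to +3.5 kcal/mol; this step is one of the counted; it lies at the lower edge of that span. Should a further step of the class come up, add 2.4 kcal/mol to its barrier in the gas phase to estimate the one in the conductor-like model of acetonitrile; the margin that goes with the estimate is 1.1 kcal/mol (so far does the span reach from its median); that margin is on the change of medium alone. This step's barrier by the rule is 5.5 kcal/mol plus 2.4 kcal/mol, which is 7.9 kcal/mol; the barrier computed in the conductor-like model of acetonitrile is 7.2 kcal/mol, so that 0.7 kcal/mol lies between the two, inside the margin; with nothing added the gap would be 1.7 kcal/mol.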